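I start with the groups in the drawing: `C[C:7]#[N+:4][O-:8].CC[C:6]#[C:5]C(=O)OC>>CC[c:6]1[c:7](C)[n:4][o:8][c:5]1C(=O)OC`. A methyl group sits on C7. An ethyl group sits on C6. An ester group sits on C5. So C5 and C6 carry different groups. N4 stands between C7 and O8, with a positive formal charge on N4 and a negative one on O8. As drawn, from left to right, this step is a 1,3-dipolar cycloaddition of a nitrile oxide to an alkyne. Two bonds must form: C7-C6 and O8-C5. The drawn product carries a ring of five atoms.

What should the barrier be from the structures alone? The forecaster reasoned that the ester group pulls electron density out of the triple bond. It reasoned that C6 should then be the electrophilic end for the carbon end of the dipole, probably mistaking the latter for the nucleophilic end, which in a nitrile oxide is the oxygen. The forecaster thought the ester should also lower the empty orbital of the alkyne and help the dipole. It expected the small ethyl group to cost little. The forecaster expected the internal alkyne to make the approach a bit harder.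

And the reaction energy? The forecaster reasoned that two pi bonds are traded for two new sigma bonds. It expected the finished ring to add its own stabilization. The forecaster expected a strongly exothermic step.

Now I fix my convention. Barriers are counted from the separated molecules; unless something else is named they are given in electronic energy, in the gas phase, at ωB97M-V/def2-TZVP//B3LYP-D3(BJ)/def2-SVP. First the climb itself. The calculation gives a barrier of 15.8 kcal/mol in electronic energy above the separated molecules at ωB97M-V/def2-TZVP//B3LYP-D3(BJ)/def2-SVP in the gas phase. The blind forecast of 13.0 kcal/mol for the barrier in electronic energy above the separated molecules at ωB97M-V/def2-TZVP//B3LYP-D3(BJ)/def2-SVP in the gas phase was 2.8 kcal/mol too low.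

The same saddle point has a second place to start the count. Here I get a barrier of 21.6 kcal/mol in electronic energy above the complex of the two partners at ωB97M-V/def2-TZVP//B3LYP-D3(BJ)/def2-SVP in the gas phase.

Next I keep the geometries and change the method. With the saddle point and the minima on both sides kept as optimised at B3LYP-D3(BJ)/def2-SVP, the barrier in electronic energy above the separated molecules in the gas phase comes to 11.4 kcal/mol at B3LYP-D3(BJ)/def2-SVP, 16.7 kcal/mol at ωB97X-D/6-311+G(d,p), 15.4 kcal/mol at ωB97X-D/def2-SVP and 15.8 kcal/mol at ωB97M-V/def2-TZVP. Now the shifts, one at a time. In electronic energy in the gas phase, the change from B3LYP-D3(BJ)/def2-SVP to ωB97X-D/6-311+G(d,p)//B3LYP-D3(BJ)/def2-SVP raises the barrier, counted from the separated molecules, by 5.3 kcal/mol. I take the other shift too. In electronic energy in the gas phase, the change from B3LYP-D3(BJ)/def2-SVP to ωB97X-D/def2-SVP//B3LYP-D3(BJ)/def2-SVP raises the barrier, counted from the separated molecules, by 4.0 kcal/mol.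

Last, where the step leads. The path ends at the product, and I take its two ends next. I note a -78.5 kcal/mol reaction energy in electronic energy between the minima at the two ends of the path at ωB97M-V/def2-TZVP//B3LYP-D3(BJ)/def2-SVP in the gas phase. Beside it stands a -73.4 kcal/mol reaction energy in electronic energy between the minima at the two ends of the path at B3LYP-D3(BJ)/def2-SVP in the gas phase. Then I take the molecules of each side apart and let them relax. That count comes to a -84.3 kcal/mol reaction energy in electronic energy between the separate, relaxed molecules of the two sides at ωB97M-V/def2-TZVP//B3LYP-D3(BJ)/def2-SVP in the gas phase. The blind forecast of -64.0 kcal/mol for the reaction energy in electronic energy between the separate, relaxed molecules of the two sides at ωB97M-V/def2-TZVP//B3LYP-D3(BJ)/def2-SVP in the gas phase was 20.3 kcal/mol too high.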